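`C[N+:5]([CH-:6][C:4](Cl)=[CH2:3])=[CH2:9]>>C[N:5]1[CH:6]=[C:4](Cl)[CH2:3][CH2:9]1`

`C[C:4](=[CH2:3])[CH-:6][N+:5](C)=[CH2:9]>>C[C:4]1=[CH:6][N:5](C)[CH2:9][CH2:3]1`

The two reactions shown share their class: either one, taken from left to right as drawn, is a 1,5-electrocyclisation of a C-vinyl azomethine ylide.

In both the chloro member and the methyl member, the left-hand side is an open chain with two formal charges, positive on N5 and negative on C6, and the right-hand side is an uncharged five-membered ring. On the left-hand side, N5 carries a double bond to the methylene end C9, and C4, bonded to C6, carries a double bond to the methylene end C3. The bond C9-C3 forms and closes the ring. N5-C9 drops to a single bond, C4-C3 drops to a single bond, and C6-C4 rises to a double bond. The two formal charges are gone on the right-hand side. The one group changed stands on C4: a chlorine atom in the chloro member, a methyl group in the methyl member. On each side, that group is on an atom whose bonds change, and C4 is next to C3, one end of the new bond.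

Which member has the lower, that is the more negative, reaction energy is said only for differences above 1.0 kcal/mol; the reaction energies compared are electronic ones, from the single level B3LYP-D3(BJ)/def2-SVP; the four numbers rest on the structures optimised in the gas phase; right-hand side less left-hand side, taken between the reactant and the product, each at its lowest located minimum: that is either member's reaction energy.

In the gas phase, -36.3 kcal/mol is computed as the reaction energy of the chloro member, -39.1 kcal/mol as that of the methyl member; the methyl member's reaction energy is the lower of the two, by 2.8 kcal/mol.

The chloro member has a reaction energy of -34.0 kcal/mol in a conductor-like polarizable continuum model of acetonitrile, the methyl member one of -36.8 kcal/mol; the methyl member's reaction energy is the lower of the two, by 2.8 kcal/mol.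

The difference, the methyl member's reaction energy less the chloro member's, is what a formal exchange would cost or give: the methyl member's reaction forwards together with the chloro member's backwards.

On going from the gas phase to the conductor-like model of acetonitrile the reaction energy of the chloro member shifts by +2.3 kcal/mol, the one of the methyl member by +2.3 kcal/mol; the difference is -2.8 kcal/mol both times: unchanged to the tenth.

For 122 pairs from 78 reactions of the class, a pair's difference changes by a median of 0.7 kcal/mol, against 1.8 kcal/mol for a reaction energy alone, both as sizes; in eight pairs out of ten the change is 1.5 kcal/mol or less; a lower member can be named in the gas phase in 107 pairs: in the conductor-like model of acetonitrile the same member is lower in 93, the other in 1, and the call is too close in 13; that count includes this pair.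

Given a further pair from this class, the difference in the conductor-like model of acetonitrile can be put equal to the one in the gas phase, a rule that is off by 1.5 kcal/mol or less eight times out of ten; the ranking is kept in 93 of 107 ranked pairs; for a single reaction energy the median shift is 1.8 kcal/mol, two times the difference's 0.7 kcal/mol or more; the counts compare one setting with the other and give no verdict on the continuum model.

The rule holds exactly here: the difference is the same to the tenth at both settings; in the gas phase as in the conductor-like model of acetonitrile, the lower reaction energy belongs to the methyl member.

How often such an estimate holds was counted on some computed cases of the class; for further cases it may hold less often.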